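`COC(=O)c1ccc(S[C:4]([O:2][CH2:8][CH:5]=[CH2:1])=[S:6])cc1>>COC(=O)c1ccc(S[C:4](=[O:2])[S:6][CH2:1][CH:5]=[CH2:8])cc1`

`COc1ccccc1S[C:4]([O:2][CH2:8][CH:5]=[CH2:1])=[S:6]>>COc1ccccc1S[C:4](=[O:2])[S:6][CH2:1][CH:5]=[CH2:8]`

The two reactions shown share their class: either one, taken from left to right as drawn, is a [3,3] rearrangement of an O-allylic thiono compound to the S-allylic thiolo compound, drawn as one step.

The business end is the same in the 4-(methoxycarbonyl)phenyl member and the 2-methoxyphenyl member: a central carbon, C4, a three-carbon allyl chain made up of C8, C5 and C1, and a third heteroatom on C4, a sulfur that ties C4 to a benzene ring. On the left-hand side of each reaction, C4 carries O2 and S6 as well as that ring-bound sulfur. The allyl chain hangs on O2 through C8, and C1 is the free end of the chain. On the right-hand side, the chain hangs on S6 through C1, and C8 is the free end. Comparing the two sides, S6-C1 is the new bond and O2-C8 is lost. C4-O2 rises to a double bond, and so does C8-C5. S6-C4 drops to a single bond, and so does C5-C1. The one group that changes from member to member is the substituent on the benzene ring. The 4-(methoxycarbonyl)phenyl member has a methoxycarbonyl group on the ring carbon opposite the one bonded to sulfur. The 2-methoxyphenyl member has a methoxy group on the ring carbon right next to the one bonded to sulfur. On both sides of both reactions, that group sits further off: it stands on none of the atoms whose bonds change and next to none of them, with the ring-bound sulfur and ring carbons between it and C4.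

Right-hand side less left-hand side, taken between the reactant and the product, each at its lowest located minimum: that is either member's reaction energy; the level B3LYP-D3(BJ)/def2-SVP and electronic energy are common to the four reaction energies; reaction energies are ranked with their signs, the more negative being the lower, and not ranked at 1.0 kcal/mol or less apart; in the solvent model no structure is relaxed again: reactants and products stand as optimised in the gas phase. In the gas phase the 4-(methoxycarbonyl)phenyl member shows a reaction energy of -12.4 kcal/mol, the 2-methoxyphenyl member one of -13.1 kcal/mol; the two differ by 0.7 kcal/mol: too close to call. Taken in a conductor-like polarizable continuum model of acetonitrile, the reaction energy is -12.1 kcal/mol in the 4-(methoxycarbonyl)phenyl member's case and -13.2 kcal/mol in the 2-methoxyphenyl member's; the difference comes to 1.1 kcal/mol, and the lower value belongs to the 2-methoxyphenyl member. The difference, the 2-methoxyphenyl member's reaction energy less the 4-(methoxycarbonyl)phenyl member's, is what a formal exchange would cost or give: the 2-methoxyphenyl member's reaction forwards together with the 4-(methoxycarbonyl)phenyl member's backwards. The 4-(methoxycarbonyl)phenyl member's reaction energy shifts by +0.3 kcal/mol between the gas phase and the conductor-like model of acetonitrile; the 2-methoxyphenyl member's shifts by -0.1 kcal/mol; the difference was -0.7 kcal/mol and becomes -1.1 kcal/mol: a change of 0.4 kcal/mol. Within the class (143 counted pairs from 121 reactions), a reaction energy shifts by 0.4 kcal/mol in the median, a difference by 0.3 kcal/mol (sizes only); eight in ten differences change by 0.6 kcal/mol at most; ranking is possible in the gas phase for 64 pairs: in the conductor-like model of acetonitrile the ranking comes out the same in 52, opposite in none, too close to call in 12; the pairs counted for the class include this pair. If a pair is a new one of this class, estimate the difference in the conductor-like model of acetonitrile by the one in the gas phase; eight times out of ten the two lie within 0.6 kcal/mol; the lower member stays the lower in 52 of 64 pairs that can be ranked; for a single reaction energy the median shift is 0.4 kcal/mol: above a difference's 0.3 kcal/mol, yet under twice that; the counts compare one setting with the other and give no verdict on the continuum model. Carried over unchanged, this pair's difference would be off by 0.4 kcal/mol, within the 0.6 kcal/mol allowed; in the gas phase no lower member can be named, while in the conductor-like model of acetonitrile the 2-methoxyphenyl member lies lower.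

How often such an estimate holds was counted on some computed cases of the class; for further cases it may hold less often.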